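In `[CH2:7]=[N+:9]=[N-:1].CN(c1ccccc1)[C:2]#[N:3]>>CN(c1ccccc1)[C:2]1=[N:3][N:1]=[N:9][CH2:7]1` the bonds to be made are C7-C2 and N1-N3, and the bonds that lose order are C7-N9 and C2-N3, each of which keeps its two atoms joined. The step drawn here, read from left to right, is a 1,3-dipolar cycloaddition of a diazo compound to a nitrile.

The diazo compound is a chain of three heavy atoms, C7, N9 and N1. C7 is a methylene end, carrying two hydrogens, and a double bond joins it to N9. N9, the middle atom, bears the formal positive charge, and N1, the terminal atom, bears the formal negative charge. The nitrile has its cyano group on an amine nitrogen, and that nitrogen also carries a methyl group and a phenyl group. C2 is therefore bonded to this amine nitrogen and triply bonded to N3, and N3 is a terminal atom with no substituent.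

The two new bonds join the ends of the chain to the two atoms of the cyano group: C7-C2 links carbon to carbon, and N1-N3 links nitrogen to nitrogen. C7-N9 drops to a single bond, and C2-N3 drops to a double bond. N9-N1 is drawn as a double bond on both sides of the arrow.

The product holds a new five-membered ring of C2, N3, N1, N9 and C7, with three nitrogens in a row. C7 now bears its two hydrogens and single bonds to C2 and N9, C2 bears the amine nitrogen, and the formal charges on N9 and N1 are gone.

Barriers from the separated molecules, in electronic energy, in the gas phase, on geometries optimised at B3LYP-D3(BJ)/def2-SVP. This step's barrier reads 19.2 kcal/mol at B3LYP-D3(BJ)/def2-SVP and 21.7 kcal/mol at B3LYP-D3(BJ)/def2-TZVP, a move by +2.5 kcal/mol. Among the 47 steps of its class computed alike the median move is +3.2 kcal/mol; between +2.3 kcal/mol and +7.0 kcal/mol lie eight of ten: this step lies inside that span. In eight of ten or more of these steps the class's median, added to the barrier at B3LYP-D3(BJ)/def2-SVP, gave the barrier at B3LYP-D3(BJ)/def2-TZVP to within 3.8 kcal/mol: on a next step of the class computed alike allow for that much. For this step the sum is 22.4 kcal/mol and the barrier at B3LYP-D3(BJ)/def2-TZVP 21.7 kcal/mol: 0.7 kcal/mol apart, within the allowance; without the median added the miss is 2.5 kcal/mol; this step is itself among the 47 steps counted.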